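The structures of `C[C:4]#[N+:7][S-:1].C[C:9](C)=[CH:2]c1ccoc1>>C[C:4]1=[N:7][S:1][C@H:2](c2ccoc2)[C:9]1(C)C` can be read group by group. In the partner `C[C:4]#[N+:7][S-:1]`, C4 carries a methyl group and is joined by a triple bond to N7, which is joined in turn to the terminal sulfur S1. As drawn, N7 bears a formal positive charge and S1 a formal negative charge. In the partner `C[C:9](C)=[CH:2]c1ccoc1`, C9 carries two methyl groups and is joined by a double bond to C2. C2 carries one hydrogen and a furan ring, attached at the ring carbon beta to the oxygen. The atoms of the furan ring bear no labels, and the ring keeps all its bonds as drawn, standing on C2 at both ends of the reaction.

The two ends of the double bond therefore differ: C9 has two methyl groups and no hydrogen, whereas C2 has a hydrogen and the furan ring. The other partner also has two different ends, a carbon at C4 and a sulfur at S1. The product `C[C:4]1=[N:7][S:1][C@H:2](c2ccoc2)[C:9]1(C)C` shows how these ends are paired. C4-C9 forms, joining the carbon with one methyl group to the carbon with two, and S1-C2 forms, joining the sulfur to the carbon with the furan ring. Two bonds form and none breaks. C4-N7 drops to a double bond, and C9-C2 drops to a single bond. The product carries a five-membered ring made up of C4, N7, S1, C2 and C9, and it has no formal charges. In that ring, C9 has four carbon neighbours: its two methyl groups, C4 and C2. C2 has four different substituents, and the product is drawn with one configuration at that centre.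

Each number in a solvent rests on single points at the gas-phase geometries, in electronic energy at B3LYP-D3(BJ)/def2-SVP, and is set against the gas phase; the barrier is counted from the complex of the two partners; up to 0.5 kcal/mol counts as about the same. The calculation arrives at a barrier of 18.4 kcal/mol in the gas phase. Acetonitrile raises the barrier by 0.9 kcal/mol in the conductor-like model and raises it by 1.4 kcal/mol in SMD. Toluene raises the barrier by 0.4 kcal/mol in the conductor-like model and raises it by 1.4 kcal/mol in SMD: the first counts as about the same as in the gas phase. Acetonitrile and toluene leave the barrier about where the other does, 0.5 kcal/mol apart, both in the conductor-like model. By charge is meant the IAO charge. The labelled atoms are S1, N7 and C4 of the one partner and C2 and C9 of the other; at these atoms C4-C9 and S1-C2 form, C4-N7 drops to a double bond and C9-C2 drops to a single bond. The labelled atoms bear 0.14 e less charge, whatever its sign, at the transition state than at the reactant end of the path. Of every 100 steps computed alike whose labelled atoms bear over 0.10 e less charge, signs aside, at the transition state, acetonitrile in the conductor-like model lowers the barrier in 31, leaves it about the same in 35 and raises it in 34: this step is one of the 34 with the higher barrier; in SMD acetonitrile raises this step's barrier.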